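A: Start from the drawing. The reactant `N[CH:3]1[CH2:6]C[CH:5]1[O:4]O` is a four-membered carbon ring. C3 carries the amino group, its ring neighbour C5 carries the hydroperoxy group through O4, and C6 is the methylene on the other side of C3.

B: And the product?

A: `N[CH:3]([O:4]O)[CH:5]1C[CH2:6]1` has a three-membered carbon ring that holds C5 and C6. C3 now stands outside that ring and bears both the amino group and O4. Four bonds change. C3-C6 breaks and C5-O4 breaks. C5-C6 forms and C3-O4 forms. The carbon C6 and the oxygen O4 swap places across the link between C3 and C5.

B: What would someone say who had only these drawings?

A: The forecaster reasoned that the hydroperoxy group could leave C5 and that the positive charge growing there would pull C6 across. It thought the amino nitrogen would support the charge at C3 as C6 departs, so C3-C6 should loosen before C5-C6 gains strength. The forecaster pictured O4 finding C3 only at the end, so the path was expected to run in two stages through a single saddle point. The barrier was expected to be costly for a gas-phase stretch of a carbon-oxygen bond, though the forecaster thought that the amino group would bring the cost down. With C6 bridging midway and O4 still unattached, the transition state should be central.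

B: Then follow the path. Conventions before anything else.

A: For the energies, what follows is electronic energy at B3LYP-D3(BJ)/def2-SVP in the gas phase wherever nothing else is named, with each barrier counted from the minimum at the reactant end of the path. For the bonding, the bond orders are of Wiberg's kind, in the IAO basis and the charges are IAO charges.

B: Take a point on the reactant side of the top. Where do the four bonds stand there?

A: In the calculation, at 25% of the stretch of the path in which the bonds change the electronic energy at B3LYP-D3(BJ)/def2-SVP in the gas phase is 50.0 kcal/mol above the minimum at the reactant end of the path, with C5-C6 at 2.17 Å (bond order 0.10), C3-O4 at 2.48 Å (0.04), C3-C6 at 2.26 Å (0.59), C5-O4 at 1.60 Å (0.76).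

B: Next question: where is the top?

A: On the location, the transition state comes at 44% of the stretch of the path in which the bonds change. The blind forecast that the transition state would be central holds: judged by how far the bond changes have come, the transition state is central.

B: How high is it?

A: The climb comes out as a barrier of 65.4 kcal/mol in electronic energy above the minimum at the reactant end of the path at B3LYP-D3(BJ)/def2-SVP in the gas phase. A single-point energy on the same geometry gives a barrier of 70.9 kcal/mol in electronic energy above the minimum at the reactant end of the path at ωB97M-V/def2-TZVP//B3LYP-D3(BJ)/def2-SVP in the gas phase.

B: And against the blind number?

A: As to the height, the blind forecast of 38.0 kcal/mol for the barrier in electronic energy above the minimum at the reactant end of the path at B3LYP-D3(BJ)/def2-SVP in the gas phase lies 27.4 kcal/mol under the calculated value.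

B: Now the two bonds of C6. What is the sequence?

A: The midpoints tell it: C3-C6 is half changed at 31% of the stretch of the path in which the bonds change, and C5-C6 is half changed at 46% of that stretch. The blind forecast that C3-C6 would change before C5-C6 along the path holds: along the path C5-C6 lags behind C3-C6.

B: That leaves O4 and its new partner C3.

A: For that bond, C3-O4 is half changed at 80% of the stretch of the path in which the bonds change. Set beside the three-membered ring closure, along the path C3-O4 lags behind C5-C6.

B: Then look at a point on the product side, with an eye on O4 and on the new ring.

A: The optimised path shows that at 74% of the stretch of the path in which the bonds change the electronic energy at B3LYP-D3(BJ)/def2-SVP in the gas phase is 39.4 kcal/mol above the minimum at the reactant end of the path, with C5-C6 at 1.52 Å (bond order 0.92), C3-O4 at 2.26 Å (0.40), C3-C6 at 2.55 Å (0.02), C5-O4 at 2.45 Å (0.01).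

B: Does that spread of bond changes split the path into separate stages?

A: Regarding the profile, the blind forecast that the path would run in two stages does not hold: the path runs in one stage.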